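When acetic acid meets acetamidine, which bonds can the pair exchange, and how high does each exchange stand?

The reactants are `CC(=O)O` and `[H]/N=C(\C)N`. Two channels share them. Channel 1 is written as `C[C:11](O)=[O:3].N/[C:2](=[N:4]/[H])[CH3:8]>>N[C:2]#[N:4].C[C:11](O)([OH:3])[CH3:8]`. Here the methyl carbon C8 of the amidine is handed to the carbonyl carbon C11 of the acid, and the imine hydrogen H4 goes to the carbonyl oxygen O3. In the terms of the drawn structures, C11-C8 forms and O3-H4 forms, while C8-C2 breaks and N4-H4 breaks. The products are `[N:4]#[C:2]N`, in which C2 and N4 are drawn with a triple bond, and the diol `CC(C)(O)O`, in which C11-O3 has dropped from a double to a single bond. The reacting atoms form a ring of six atoms at the transition state.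

Channel 2 is written as `C[C:11](=O)[OH:9].[H]/N=[C:2](\C)[NH2:5]>>C[C:11](=O)[NH2:5].[H]/N=[C:2](\C)[OH:9]`. It swaps two groups: the amino nitrogen N5 of the amidine goes to C11, and the hydroxyl oxygen O9 of the acid goes to C2. C11-N5 forms and O9-C2 forms; C11-O9 breaks and C2-N5 breaks. The products are `CC(N)=O` and `[H]/N=C(\C)O`. The reacting atoms form a ring of four atoms at the transition state.

Three questions are open. How far has each bond changed at each saddle point? How is charge spread over the reacting atoms there? How high is each barrier?

A word on the measures used: the charges are IAO charges and the bond orders are of Wiberg's kind, in the IAO basis, at B3LYP-D3(BJ)/def2-SVP on the data set's geometries.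

For channel 1, the two bonds of the methyl carbon come up for inspection: C11-C8 stands at 41% of its change in bond order at the transition state of channel 1, and C8-C2 stands at 66% of its change in bond order. On these two the calculation is explicit: C8-C2 is further along than C11-C8 at the transition state of channel 1. For the two bonds of the hydrogen, O3-H4 stands at 59% of its change in bond order at the transition state of channel 1, and N4-H4 stands at 61% of its change in bond order. Setting the two forming bonds side by side, at the transition state of channel 1, C11-C8 is less advanced than O3-H4. The methyl carbon held between C2 and C11 carries a charge of -0.60 e on C8 at the transition state of channel 1, and its two neighbours show a charge of 0.26 e on C2 and a charge of 0.50 e on C11.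

For channel 2, the acid's carbon is examined next: C11-O9 stands at 80% of its change in bond order at the transition state of channel 2, and C11-N5 stands at 66% of its change in bond order. At the amidine carbon, O9-C2 stands at 45% of its change in bond order, and C2-N5 stands at 34% of its change in bond order. For the oxygen, at the transition state of channel 2, C11-O9 is further along than O9-C2; for the nitrogen, at the transition state of channel 2, C2-N5 is less advanced than C11-N5. For the two breaking bonds, C11-O9 is further along than C2-N5 at the transition state of channel 2. The oxygen in the four-atom ring has a charge of -0.67 e on O9 at the transition state of channel 2, and the nitrogen has a charge of -0.28 e on N5. The two carbon atoms show a charge of 0.48 e on C11 and a charge of 0.36 e on C2. On the position of the two saddle points, the transition state is central in both channels.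

Now the energies, and their convention: what follows is electronic energy at B3LYP-D3/TZVP in the gas phase wherever nothing else is named, with each barrier counted from the separate reactants, each as the data set optimised it on its own. The energies are the RGD1 data set's own, at B3LYP-D3/TZVP; the set assigned each saddle point to its reaction with a trained classifier and reports no path followed from any of them at a DFT level; bond orders and charges are ours, at B3LYP-D3(BJ)/def2-SVP on the data set's geometries. What this does and does not establish about each saddle point is contained in that statement.

For the two product sides, the reaction energy in electronic energy at B3LYP-D3/TZVP in the gas phase (between the molecules of the two sides, each as the data set optimised it on its own) on channel 1, 19.8 kcal/mol, is higher than that on channel 2, -6.7 kcal/mol.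

For the barriers, the computed result is that going from channel 1 to channel 2 lowers the barrier in electronic energy at B3LYP-D3/TZVP in the gas phase (above the separate reactants, each as the data set optimised it on its own) by 25.4 kcal/mol, from 79.2 kcal/mol to 53.8 kcal/mol. Within the limits just stated, channel 2 has the lower barrier of the two channels told here.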